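`Fc1ccccc1[C@:1]12[CH:4]=[CH:8][C@H:11]([CH:10]=[CH:7]1)[CH2:5][CH2:9]2`

You asked: if the group on C1 of this bridged ring is swapped, what happens to the barrier for expelling ethylene? Let us start with the drawings.

In every member C1 is a bridgehead carbon that carries the varied group, and the other bridgehead, C11, carries a hydrogen. C1 is joined to C4, C7 and C9, while C11 is joined to C8, C10 and C5. C4-C8 and C7-C10 are the drawn double bonds, and C5-C9 is the saturated bridge. The 2-fluorophenyl member serves as our example: `Fc1ccccc1[C@:1]12[CH:4]=[CH:8][C@H:11]([CH:10]=[CH:7]1)[CH2:5][CH2:9]2>>Fc1ccccc1-[c:1]1[cH:4][cH:8][cH:11][cH:10][cH:7]1.[CH2:5]=[CH2:9]`. Two bonds break, C1-C9 and C11-C5. C5-C9 rises to a double bond, and that unit leaves as ethylene. The carbons that stay behind form a benzene ring bearing the group.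

The varied group stands directly on C1, so it sits on one end of a breaking bond. Five of the six groups attach through a ring carbon. The 4-cyanophenyl group (`N#Cc1ccc([C@:1]23[CH:7]=[CH:10][C@H:11]([CH:8]=[CH:4]2)[CH2:5][CH2:9]3)cc1`) and the 4-chlorophenyl group (`Clc1ccc([C@:1]23[CH:7]=[CH:10][C@H:11]([CH:8]=[CH:4]2)[CH2:5][CH2:9]3)cc1`) carry their substituent opposite the attachment point. The 2-fluorophenyl group has one fluorine on a ring carbon beside that point, and the pentafluorophenyl group (`Fc1c(F)c(F)c([C@:1]23[CH:7]=[CH:10][C@H:11]([CH:8]=[CH:4]2)[CH2:5][CH2:9]3)c(F)c1F`) has fluorine on both such carbons and on the other three as well. The 2-furyl group (`c1coc([C@:1]23[CH:7]=[CH:10][C@H:11]([CH:8]=[CH:4]2)[CH2:5][CH2:9]3)c1`) is a five-membered ring with its oxygen beside the attachment point. The dimethoxymethyl group (`COC(OC)[C@:1]12[CH:4]=[CH:8][C@H:11]([CH:10]=[CH:7]1)[CH2:5][CH2:9]2`) stands apart: the carbon on C1 is saturated and bears two methoxy groups and a hydrogen.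

Before any numbers, here is what a forecaster made of these drawings. The forecaster reasoned that C1 would flatten in the transition state and gain some unpaired-electron character. It argued that an aryl group would conjugate with that carbon and spread the spin density, so all five ring groups should lie below the dimethoxymethyl group. That group was thought to offer weak inductive help and to leave C1 unassisted. The forecaster reasoned that a withdrawing para substituent would help the ring carry the spin. It expected that the 4-cyanophenyl member would have the lowest barrier and that the strongly withdrawing pentafluorophenyl member would sit close by. The 2-furyl member should come next, with the 4-chlorophenyl member as a milder version of the cyano case just above it. The single ortho fluorine of the 2-fluorophenyl member should twist its ring out of conjugation, and that should place it above the other aryl groups but below the dimethoxymethyl member.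

Now to the calculation. Energies are given in electronic energy at ωB97M-V/def2-TZVP//B3LYP-D3(BJ)/def2-SVP in the gas phase, unless something else is named, and a barrier is counted from the reactant at its lowest located minimum. The blind forecast that the barriers would rise in the order the 4-cyanophenyl member, the pentafluorophenyl member, the 2-furyl member, the 4-chlorophenyl member, the 2-fluorophenyl member and the dimethoxymethyl member does not hold: in rising order of the barrier in electronic energy above the reactant at its lowest located minimum at ωB97M-V/def2-TZVP//B3LYP-D3(BJ)/def2-SVP in the gas phase: the 2-furyl member, 32.6 kcal/mol; the 4-chlorophenyl member, 33.8 kcal/mol, and the 4-cyanophenyl member, 34.0 kcal/mol, and the pentafluorophenyl member, 34.0 kcal/mol, and the 2-fluorophenyl member, 34.1 kcal/mol, and the dimethoxymethyl member, 34.8 kcal/mol, about the same. Across the six members the calculation finds a range of 2.2 kcal/mol between the lowest and the highest value of the barrier in electronic energy above the reactant at its lowest located minimum at ωB97M-V/def2-TZVP//B3LYP-D3(BJ)/def2-SVP in the gas phase in the series. Beside it stands a range of 3.4 kcal/mol between the lowest and the highest value of the barrier in electronic energy above the reactant at its lowest located minimum at B3LYP-D3(BJ)/def2-SVP in the gas phase in the series.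

Does the reaction energy go along with the barrier here? Take the ring groups first. The calculation gives a reaction energy for the 2-fluorophenyl member of -1.3 kcal/mol in electronic energy between the separate, relaxed molecules of the two sides at ωB97M-V/def2-TZVP//B3LYP-D3(BJ)/def2-SVP in the gas phase. Next comes a reaction energy for the 4-cyanophenyl member of -1.7 kcal/mol in electronic energy between the separate, relaxed molecules of the two sides at ωB97M-V/def2-TZVP//B3LYP-D3(BJ)/def2-SVP in the gas phase. Then there is a reaction energy for the pentafluorophenyl member of -2.7 kcal/mol in electronic energy between the separate, relaxed molecules of the two sides at ωB97M-V/def2-TZVP//B3LYP-D3(BJ)/def2-SVP in the gas phase. The list goes on with a reaction energy for the 2-furyl member of -2.1 kcal/mol in electronic energy between the separate, relaxed molecules of the two sides at ωB97M-V/def2-TZVP//B3LYP-D3(BJ)/def2-SVP in the gas phase. Alongside it stands a reaction energy for the 4-chlorophenyl member of -1.9 kcal/mol in electronic energy between the separate, relaxed molecules of the two sides at ωB97M-V/def2-TZVP//B3LYP-D3(BJ)/def2-SVP in the gas phase. The remaining group gives a reaction energy for the dimethoxymethyl member of 0.9 kcal/mol in electronic energy between the separate, relaxed molecules of the two sides at ωB97M-V/def2-TZVP//B3LYP-D3(BJ)/def2-SVP in the gas phase.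

Let us go on to the transition state itself, and for it, bond orders are Wiberg bond orders in the IAO basis and charges are IAO charges, at B3LYP-D3(BJ)/def2-SVP. The transition state is central in all six members. On average the two breaking bonds stand at 49% of their change in bond order at the transition state of the 2-furyl member. Beside that, on average the two breaking bonds stand at 50% of their change in bond order at the transition state of the dimethoxymethyl member.

What about the charges around the breaking bonds? The optimised structure has a charge of 0.02 e on C1 at the transition state of the 4-cyanophenyl member, a charge of -0.27 e on C5 and a charge of -0.26 e on C9. For comparison, there are a charge of 0.01 e on C1 at the transition state of the dimethoxymethyl member, a charge of -0.27 e on C5 and a charge of -0.27 e on C9.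

One question remains: how evenly do the two bonds change? Read that way, the members stand in rising order of the synchronicity at the transition state: the 2-furyl member, 0.91, and the pentafluorophenyl member, 0.91, and the 4-cyanophenyl member, 0.92, and the 2-fluorophenyl member, 0.93, and the 4-chlorophenyl member, 0.93, about the same; the dimethoxymethyl member, 0.99. At the transition state of the dimethoxymethyl member, C1-C9 and C11-C5 are about equally far along.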